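Two bonds have to break in `CC(C)O[C:6]1=[CH:2][CH:3]=[C:7](C)[CH2:9][S:4](=O)(=O)[CH2:8]1>>CC(C)O[C:6](/[CH:2]=[CH:3]\[C:7](C)=[CH2:9])=[CH2:8].O=[S:4]=O`: C8-S4 and C9-S4. As drawn, none forms. Read the structures first. S4 stands in a seven-membered ring between the methylene carbons C8 and C9, and it carries two oxygens, which leave with it as sulfur dioxide. The isopropoxy group stays on C6 and the methyl group stays on C7. The remaining ring atoms open into a chain. C8-C6 rises to a double bond, C2-C3 rises to a double bond and C7-C9 rises to a double bond, while C6-C2 drops to a single bond and C3-C7 drops to a single bond. As drawn, from left to right, this step is a cheletropic loss of sulfur dioxide from a 2,7-dihydrothiepine 1,1-dioxide to a hexa-1,3,5-triene whose middle double bond is cis along the chain.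

What has to be known before anyone quotes a barrier for this step? First, where the structures come from: the saddle point and the minima on both sides were optimised at B3LYP-D3(BJ)/def2-SVP, and every other level named here is a single point on those geometries. Then the open questions. How high is the barrier at the level that found the saddle point? What does each other level give for it? How far does each of those numbers stand from the first? And what happens to the reaction energy from level to level?

The terms come first. The level is B3LYP-D3(BJ)/def2-SVP in the gas phase and the energies are given in electronic energy, unless something else is named; a barrier is counted from the reactant at its lowest located minimum. On those terms the step faces an 18.6 kcal/mol barrier in electronic energy above the reactant at its lowest located minimum at B3LYP-D3(BJ)/def2-SVP in the gas phase. What does a second functional give, on the first basis set? The answer is a 26.3 kcal/mol barrier in electronic energy above the reactant at its lowest located minimum at PBE0-D3(BJ)/def2-SVP//B3LYP-D3(BJ)/def2-SVP in the gas phase. And that functional with a second basis set? The step then faces a 32.2 kcal/mol barrier in electronic energy above the reactant at its lowest located minimum at PBE0-D3(BJ)/def2-TZVP//B3LYP-D3(BJ)/def2-SVP in the gas phase. What of a third functional on that second basis set? Here the calculation has a 34.6 kcal/mol barrier in electronic energy above the reactant at its lowest located minimum at ωB97X-D/def2-TZVP//B3LYP-D3(BJ)/def2-SVP in the gas phase. One level remains, with a functional and a basis set of its own. It yields a 31.0 kcal/mol barrier in electronic energy above the reactant at its lowest located minimum at M06-2X/6-31G(d)//B3LYP-D3(BJ)/def2-SVP in the gas phase.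

Now the two ends of the step, in the same order. The starting entry is a reaction energy in electronic energy between the separate, relaxed molecules of the two sides at B3LYP-D3(BJ)/def2-SVP in the gas phase that comes to 21.0 kcal/mol. The second functional returns a reaction energy in electronic energy between the separate, relaxed molecules of the two sides at PBE0-D3(BJ)/def2-SVP//B3LYP-D3(BJ)/def2-SVP in the gas phase that comes to 32.2 kcal/mol. Its second basis set returns a reaction energy in electronic energy between the separate, relaxed molecules of the two sides at PBE0-D3(BJ)/def2-TZVP//B3LYP-D3(BJ)/def2-SVP in the gas phase that comes to 35.6 kcal/mol. The third functional has a reaction energy in electronic energy between the separate, relaxed molecules of the two sides at ωB97X-D/def2-TZVP//B3LYP-D3(BJ)/def2-SVP in the gas phase that comes to 26.4 kcal/mol. The remaining level has a reaction energy in electronic energy between the separate, relaxed molecules of the two sides at M06-2X/6-31G(d)//B3LYP-D3(BJ)/def2-SVP in the gas phase that comes to 26.8 kcal/mol.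

How far, then, does each barrier stand from the one at the geometry's own level? Start with the second functional: going from B3LYP-D3(BJ)/def2-SVP to PBE0-D3(BJ)/def2-SVP//B3LYP-D3(BJ)/def2-SVP, in electronic energy in the gas phase, raises the barrier, counted from the reactant at its lowest located minimum, by 7.7 kcal/mol. Its second basis set comes next: going from B3LYP-D3(BJ)/def2-SVP to PBE0-D3(BJ)/def2-TZVP//B3LYP-D3(BJ)/def2-SVP, in electronic energy in the gas phase, raises the barrier, counted from the reactant at its lowest located minimum, by 13.6 kcal/mol. Then the third functional: going from B3LYP-D3(BJ)/def2-SVP to ωB97X-D/def2-TZVP//B3LYP-D3(BJ)/def2-SVP, in electronic energy in the gas phase, raises the barrier, counted from the reactant at its lowest located minimum, by 16.0 kcal/mol. Finally the remaining level: going from B3LYP-D3(BJ)/def2-SVP to M06-2X/6-31G(d)//B3LYP-D3(BJ)/def2-SVP, in electronic energy in the gas phase, raises the barrier, counted from the reactant at its lowest located minimum, by 12.4 kcal/mol.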